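Faced with the two structures, the forecaster thought of the trifluoromethyl group and reasoned that it would pull electron density from the alkene. The reaction as drawn is `C[C:7]1=[N+:4]([O-:2])CCC1.C/[CH:1]=[CH:9]/C(F)(F)F>>C[C@:7]12CCC[N:4]1[O:2][C@@H:9](C(F)(F)F)[C@@H:1]2C`.

As drawn, from left to right, this step is a 1,3-dipolar cycloaddition of a nitrone to an alkene.

Partner A is `C[C:7]1=[N+:4]([O-:2])CCC1`, which bears O2, N4 and C7, and partner B is `C/[CH:1]=[CH:9]/C(F)(F)F`, which bears C1 and C9. Partner A is a five-membered ring in which C7 carries a methyl group and no hydrogen, while N4 bears the positive formal charge and O2 the negative one. In partner B, C1 carries a methyl group and C9 the trifluoromethyl group. Two bonds form, C7-C1 and O2-C9. C7-N4 drops to a single bond, and C1-C9 drops to a single bond.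

The forecaster reasoned that the filled orbital of partner A would be largest on O2. It expected the empty orbital of partner B to be largest on C1, the carbon remote from the trifluoromethyl group. It reasoned that the main interaction between these orbitals would favour O2 bonding to C1. The drawn product joins O2 to C9 and C7 to C1. The forecaster concluded that this would be the electronically less favoured orientation. It also expected the methyl group on C1 to come near the methyl group on C7. The forecaster expected both features to raise the barrier, and it expected the loss of translational and rotational entropy to add to the free energy. It reasoned that the trifluoromethyl group would make C9 the better acceptor (probably a mistake, as that group normally gives this role to the remote carbon, C1) and that O2 would be the better donor. The forecaster expected O2-C9 to be the shorter distance at the transition state and C7-C1 the longer one. The forecaster judged that an exergonic product and a barrier of this size would put the transition state roughly midway along the path.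

The calculation now takes over. Here the level is ωB97M-V/def2-TZVP//B3LYP-D3(BJ)/def2-SVP in the gas phase, energies are told in free energy (harmonic, 1 atm) and a barrier is measured from the separated molecules, save where something else is named. The computed transition state is exo. Endo and exo go by the alkene's methyl group here, and not by its trifluoromethyl group. The path has a single stage.

How high is the climb? The step carries a 10.4 kcal/mol barrier above the separated molecules, in electronic energy at B3LYP-D3(BJ)/def2-SVP in the gas phase. The second figure for the climb is a 33.1 kcal/mol barrier above the separated molecules, in free energy (harmonic, 1 atm) at ωB97M-V/def2-TZVP//B3LYP-D3(BJ)/def2-SVP in the gas phase. The blind forecast of 27.0 kcal/mol for the barrier in free energy (harmonic, 1 atm) above the separated molecules at ωB97M-V/def2-TZVP//B3LYP-D3(BJ)/def2-SVP in the gas phase turned out 6.1 kcal/mol too low. The step as a whole comes with a reaction energy of -9.2 kcal/mol between the separate, relaxed molecules of the two sides, in free energy (harmonic, 1 atm) at ωB97M-V/def2-TZVP//B3LYP-D3(BJ)/def2-SVP in the gas phase.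

What the partners pay in distortion comes next. The electronic distortion energy of partner B at B3LYP-D3(BJ)/def2-SVP in the gas phase, 17.1 kcal/mol, is smaller than that of partner A, 19.2 kcal/mol. Between the two partners in those shapes, the calculation finds an electronic interaction energy of -26.0 kcal/mol between the two distorted partners at the transition state at B3LYP-D3(BJ)/def2-SVP in the gas phase. Next, the frontier orbitals. The gap from the HOMO of partner B to the LUMO of partner A at B3LYP-D3(BJ)/def2-SVP, 7.6 eV, is larger than the gap from the HOMO of partner A to the LUMO of partner B at B3LYP-D3(BJ)/def2-SVP, 5.0 eV.

Now the geometry of the saddle point, beginning with the carbon-carbon contact. The optimised structure has a C7-C1 distance of 2.14 Å at the transition state. The forecast of 2.30 Å for C7-C1 turned out 0.16 Å too long. At the oxygen end, the same structure shows an O2-C9 distance of 2.05 Å. The forecast of 2.05 Å for O2-C9 turned out exactly right, which counts as a hit. The finished bonds of the product have a C7-C1 distance of 1.56 Å at the product end of the path and an O2-C9 distance of 1.43 Å.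

Lengths alone leave the electronic side of the matter open. Charges are IAO charges and bond orders are Wiberg bond orders in the IAO basis, at B3LYP-D3(BJ)/def2-SVP. The bond order of C7-C1 at the transition state, 0.43, and that of O2-C9, 0.38, are about the same. The bonds drawn double in the partners show a C7-N4 bond order of 1.27 at the transition state and a C1-C9 bond order of 1.42. As for charge passing between the molecules, partner A has given up 0.08 e of charge at the transition state, and partner B has taken up 0.08 e of charge at the transition state.

How far have the forming bonds come? C7-C1 stands at 45% of its change in bond order at the transition state, and O2-C9 stands at 39% of its change in bond order. On average the two forming bonds stand at 42% of their change in bond order, with a synchronicity of 0.92 at the transition state. The blind forecast that the transition state would be central holds: the saddle point is central.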